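I start with what the forecaster had in hand. It saw the two drawn molecules, the list of bonds that change, the method and the medium. It saw no energy, no length, no bond order. I want to go through the same ground and then check each item.

The structures come before anything else. The reaction is `Br[C:3]([CH:6]=[CH2:5])=[CH2:2].CC(=O)/[CH:9]=[CH:1]/Cl>>CC(=O)[C@@H:9]1[CH2:2][C:3](Br)=[CH:6][CH2:5][C@H:1]1Cl`. To fix the names, partner A is `[CH2:5]=[CH:6][C:3](=[CH2:2])Br`, which bears C2, C3, C5 and C6, and partner B is `CC(=O)/[CH:9]=[CH:1]/Cl`, which bears C1 and C9. One molecule is a chain of four carbons with a bromine on C3. The other carries an acetyl group on C9 and a chlorine on C1. Two new bonds must form, C5-C1 and C2-C9. That gives a ring of six carbons in the product, with the bromine still on C3.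

Now the forecaster's reasoning, kept short. The forecaster reasoned that both new bonds would form in a single transition state with no intermediate. It reasoned that the acetyl group would put the bigger lobe of the empty orbital on C1. The forecaster expected the bond to C1 to be the shorter one at the saddle point, and it expected the bond to C9 to be the stretched one. It thought the chlorine on C1 would not overturn that. For the barrier, the forecaster argued that the bromine should help the four-carbon chain only mildly. It judged the pairing of the termini to be the less natural one, and it expected the exo approach to cost something as well. The forecaster concluded that the free-energy barrier should be demanding once the loss of translational and rotational freedom was counted. It pictured a transition state that would sit midway along the path.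

I commit to geometry as my opening check. The optimised saddle point is a ring of six reacting atoms and is exo, with the acetyl carbonyl group s-cis to the reacting C9-C1 double bond. In it I find C5-C1 at 2.13 Å at the transition state. The forecast of 2.15 Å for C5-C1 is 0.02 Å longer than the calculated value and counts as a hit. The other new bond comes next, and the same structure has C2-C9 at 2.39 Å. For this second distance, the forecast of 2.45 Å for C2-C9 is 0.06 Å longer than the calculated value and counts as a hit.

Next question: how high is the climb? I need a convention before I quote anything. In what I write below, energies are given in free energy (low modes after Grimme, 1 M) at M06-2X/def2-TZVP//B3LYP-D3(BJ)/def2-SVP in the gas phase, unless something else is named, and a barrier is counted from the separated molecules. I take the cheap number to begin with, and the geometry level yields a barrier in electronic energy above the separated molecules at B3LYP-D3(BJ)/def2-SVP in the gas phase that comes to 11.4 kcal/mol. The number that counts for me is the free energy, and the calculation arrives at a barrier in free energy (low modes after Grimme, 1 M) above the separated molecules at M06-2X/def2-TZVP//B3LYP-D3(BJ)/def2-SVP in the gas phase that comes to 31.2 kcal/mol. On the height, the blind forecast of 28.0 kcal/mol for the barrier in free energy (low modes after Grimme, 1 M) above the separated molecules at M06-2X/def2-TZVP//B3LYP-D3(BJ)/def2-SVP in the gas phase lies 3.2 kcal/mol under the calculated value.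

One thing remains: where on the path does the saddle point stand? I need bond orders for that. Here bond orders are Wiberg bond orders in the IAO basis and charges are IAO charges, at B3LYP-D3(BJ)/def2-SVP. Bond by bond, C5-C1 has made 40% of its change in bond order at the transition state, and C2-C9 has made 30% of its change in bond order. On average the two forming bonds stand at 35% of their change in bond order. As for the position, the blind forecast that the transition state would be central does not hold: this is an early transition state.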